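How does this step run, and where does it end: `c1ccc([C:7]#[N+:6][S-:1])cc1.O=C[CH:8]=[CH2:4]>>O=C[C@H:8]1[C:7](c2ccccc2)=[N:6][S:1][CH2:4]1`?

Let us start with what sits on the reacting atoms. C7 carries the phenyl ring and is drawn with a triple bond to N6, and N6 is bonded to S1. N6 bears a formal plus charge and S1 a formal minus charge. In the other molecule, C8 carries the aldehyde group, while C4 is the methylene end of the double bond C8-C4. Partner A is `[S-:1][N+:6]#[C:7]c1ccccc1`, which bears S1, N6 and C7, and partner B is `[CH2:4]=[CH:8]C=O`, which bears C4 and C8.

As drawn, from left to right, this step is a 1,3-dipolar cycloaddition of a nitrile sulfide to an alkene.

Now compare the two sides of the drawing. Two bonds form, C7-C8 and S1-C4. C8-C4 drops to a single bond, and C7-N6 is drawn triple on the left and double on the right. The product `O=C[C@@H]1CSN=C1c1ccccc1` holds a five-membered ring.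

That leaves several open questions for you to keep in mind. Does the path pass through an intermediate on its way to the ring? What do the new bonds look like at the saddle point? Which partner gives electrons, and what does it cost to bend each partner into shape?

By bond order is meant the Wiberg bond order in the IAO basis, by charge the IAO charge, at B3LYP-D3(BJ)/def2-SVP. Take the path itself: along the path the bonds change in one stage. The saddle point has 2.32 Å for C7-C8 and 2.45 Å for S1-C4 at the transition state, and it has a single imaginary frequency of 348i cm-1. The ring in the product has a C7-C8 distance of 1.54 Å at the product end of the path and an S1-C4 distance of 1.85 Å.

How far has each new bond come at the saddle point? C7-C8 has covered 26% of the way to its product bond order at the transition state, and S1-C4 has covered 40% of the way to its product bond order. The two bonds already present in the partners show a C7-N6 bond order of 2.16 and a C8-C4 bond order of 1.49. Where does this place the saddle point between the two ends? On average the two forming bonds stand at 33% of their change in bond order, and the saddle point is early.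

Next, the electrons. Which way do they go? Partner A has given up 0.15 e of charge at the transition state, and partner B has taken up 0.15 e of charge at the transition state. The frontier orbitals of the separate partners can be set beside this: the gap from the HOMO of partner A to the LUMO of partner B at B3LYP-D3(BJ)/def2-SVP, 3.8 eV, is smaller than the gap from the HOMO of partner B to the LUMO of partner A at B3LYP-D3(BJ)/def2-SVP, 5.2 eV.

We can turn to energies now: here the level is ωB97M-V/def2-TZVP//B3LYP-D3(BJ)/def2-SVP in the gas phase, energies are told in electronic energy and a barrier is measured from the complex of the two partners, save where something else is named. What does the bending cost? The electronic distortion energy of partner B at B3LYP-D3(BJ)/def2-SVP in the gas phase, 6.8 kcal/mol, is smaller than that of partner A, 16.7 kcal/mol. Against that stands an electronic interaction energy of -22.2 kcal/mol between the two distorted partners at the transition state at B3LYP-D3(BJ)/def2-SVP in the gas phase.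

So how high is the climb? The calculation gives a barrier of 11.4 kcal/mol in electronic energy above the complex of the two partners at ωB97M-V/def2-TZVP//B3LYP-D3(BJ)/def2-SVP in the gas phase. And where does the step end? Once the ring has closed, the calculation gives a reaction energy that comes to -41.3 kcal/mol in electronic energy between the minima at the two ends of the path at ωB97M-V/def2-TZVP//B3LYP-D3(BJ)/def2-SVP in the gas phase.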